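I start with the drawing: `CCCc1nc2c(C)cc(C)nc2n1Cc1ccc([C@@]2([CH:5]C(=O)O)CC(=O)c3ccccc32)cc1.COC(=O)[CH:9]=[CH2:4]>>CCCc1nc2c(C)cc(C)nc2n1Cc1ccc([C@@]2([C@@H:5](C(=O)O)[CH2:4][CH:9]C(=O)OC)CC(=O)c3ccccc32)cc1`. C5 carries one hydrogen and a carboxylic acid group, and its third neighbour is a ring carbon with no hydrogen on it. That ring carbon also holds a benzene ring and belongs to a ring with a ketone group. C5 has three neighbours and an unpaired electron as drawn. In the methyl acrylate, C4 is the methylene end of the double bond, and C9 carries one hydrogen and the methyl ester group.

Now I count the changes. One bond forms: C5-C4. C4-C9 becomes single. In the product, C9 holds the unpaired electron beside the ester group, and C5 keeps its hydrogen and its acid group. I commit to that reading.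

As drawn, the step is an attack of a carbon radical on an alkene that bears an acceptor group.

What stays open? How close are C5 and C4 in the transition state? How far has C4-C9 stretched there? What is the barrier? Where does the step finish?

I take the new bond. The saddle point shows C5-C4 of length 2.23 Å at the saddle point. In the product I find C5-C4 measuring 1.55 Å at the path's product end. For C4-C9 I lay the reactant, the saddle point and the product side by side: a C4-C9 distance of 1.32 Å at the path's start, a C4-C9 distance of 1.36 Å at the transition state and a C4-C9 distance of 1.48 Å at the path's end.

I turn to energy: the zero is the partners' complex, with gas-phase electronic energy. The source of both energies and geometries is OrbMol v2, a neural network potential. The step needs a 9.5 kcal/mol barrier. It closes with a reaction energy of -16.2 kcal/mol, between the path's two minima. The barrier starts from one arrangement and conformer of the partners, and a lower one is not ruled out. The potential imitates ωB97M-V/def2-TZVPD.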